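How far does the barrier of this step differ from one level of theory to the next?

Let us begin with the structures, since every number belongs to them: `C[C:9](=[CH:7][CH-:3][N+:4](c1cccc([N+](=O)[O-])c1)=[CH2:8])[CH3:1]>>C[C:9](/[CH:7]=[CH:3]\[N:4](c1cccc([N+](=O)[O-])c1)[CH3:8])=[CH2:1]`. On the left, H1 sits on C1, a methyl carbon bonded to C9. C9 also carries a second methyl group and is drawn with a double bond to C7. C7 is joined to C3, which bears the formal negative charge, and C3 is bonded to N4. N4 bears the formal positive charge and an aryl ring with a nitro group in the meta position, and it is drawn with a double bond to C8, a methylene carbon. On the right, the former H1 stands on C8, which is now a methyl group on N4, and both formal charges are gone.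

As drawn, H1-C8 forms and H1-C1 breaks. C1-C9 and C7-C3 each rise to a double bond, while C9-C7 and N4-C8 each drop to a single bond.

As drawn, from left to right, this step is a [1,6] shift of hydrogen from a methyl group, cis to the dipole on the far carbon of the vinyl group, to the methylene end of a vinyl azomethine ylide, giving an N-methyl-1-aminodiene.

The saddle point and the minima on both sides were optimised at B3LYP-D3(BJ)/def2-SVP, and each other level here is a single point on those structures. How high is the barrier at the level of the optimisation? What does a change of basis set do to that number, and what does a change of both functional and basis set do?

We need a reference point, and the level is B3LYP-D3(BJ)/def2-SVP in the gas phase, the energies are given in electronic energy and a barrier is counted from the reactant at its lowest located minimum, unless something else is named. The step has a 4.1 kcal/mol barrier at B3LYP-D3(BJ)/def2-SVP in the gas phase, in electronic energy, above the reactant at its lowest located minimum. From reactant to product, the calculation has a -26.6 kcal/mol reaction energy at B3LYP-D3(BJ)/def2-SVP in the gas phase, in electronic energy, between the reactant and the product, each at its lowest located minimum.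

Now take the level that differs in its basis set. This single point yields a 4.0 kcal/mol barrier at B3LYP-D3(BJ)/6-31G(d)//B3LYP-D3(BJ)/def2-SVP in the gas phase, in electronic energy, above the reactant at its lowest located minimum. For the overall step it yields a -27.2 kcal/mol reaction energy at B3LYP-D3(BJ)/6-31G(d)//B3LYP-D3(BJ)/def2-SVP in the gas phase, in electronic energy, between the reactant and the product, each at its lowest located minimum. In electronic energy in the gas phase, the change from B3LYP-D3(BJ)/def2-SVP to B3LYP-D3(BJ)/6-31G(d)//B3LYP-D3(BJ)/def2-SVP moves the barrier, counted from the reactant at its lowest located minimum, by 0.1 kcal/mol: the two values count as about the same.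

The remaining level differs in both functional and basis set. Here the step has a 4.6 kcal/mol barrier at ωB97X-D/6-311+G(d,p)//B3LYP-D3(BJ)/def2-SVP in the gas phase, in electronic energy, above the reactant at its lowest located minimum. Between its two ends stands a -31.2 kcal/mol reaction energy at ωB97X-D/6-311+G(d,p)//B3LYP-D3(BJ)/def2-SVP in the gas phase, in electronic energy, between the reactant and the product, each at its lowest located minimum. In electronic energy in the gas phase, the change from B3LYP-D3(BJ)/def2-SVP to ωB97X-D/6-311+G(d,p)//B3LYP-D3(BJ)/def2-SVP moves the barrier, counted from the reactant at its lowest located minimum, by 0.5 kcal/mol: the two values count as about the same.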